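`N/[C:4](=[N:2]\O)[O:1][CH:8]=O`

A: The bonds to be made and broken are two. C8-N2 forms and C8-O1 breaks. In `N/[C:4](=[N:2]\O)[O:1][CH:8]=O` the formyl carbon C8 hangs on O1, and O1 is bonded to C4. C4 is drawn with a double bond to N2, and N2 carries a hydroxyl group.

B: So the formyl group moves from oxygen to nitrogen, and C4 stays where it is between them.

A: Yes. In the product `N[C:4]([N:2](O)[CH:8]=O)=[O:1]` the atom N2 holds C8, its hydroxyl group and C4. The bookkeeping around the central carbon goes along with that. C4-O1 rises to a double bond. C4-N2 drops to a single bond.

B: Which atoms take part at the saddle point?

A: C8, O1, C4 and N2. At the saddle point these reacting atoms form a ring of four atoms.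

B: Then the question is how high the saddle point lies, and how much the answer depends on the level. What is the convention?

A: One statement to begin with: energies are given in electronic energy at B3LYP-D3(BJ)/def2-SVP in the gas phase, unless something else is named, and a barrier is counted from the minimum at the reactant end of the path. The saddle point and the minima on both sides were optimised there, and every other level is a single point on those structures.

B: And the step at the geometry's own level?

A: The calculation gives a barrier in electronic energy above the minimum at the reactant end of the path at B3LYP-D3(BJ)/def2-SVP in the gas phase that comes to 22.8 kcal/mol. For the two ends of the path it gives a reaction energy of -13.7 kcal/mol in electronic energy between the minima at the two ends of the path at B3LYP-D3(BJ)/def2-SVP in the gas phase.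

B: Take the closest relative by name, with the same basis set. What does it give?

A: The calculation gives a barrier in electronic energy above the minimum at the reactant end of the path at B3LYP/def2-SVP//B3LYP-D3(BJ)/def2-SVP in the gas phase that comes to 22.9 kcal/mol. As for the shift, in electronic energy in the gas phase, the change from B3LYP-D3(BJ)/def2-SVP to B3LYP/def2-SVP//B3LYP-D3(BJ)/def2-SVP moves the barrier, counted from the minimum at the reactant end of the path, by 0.1 kcal/mol, which counts as about the same. Between the ends of the path the calculation gives a reaction energy of -13.1 kcal/mol in electronic energy between the minima at the two ends of the path at B3LYP/def2-SVP//B3LYP-D3(BJ)/def2-SVP in the gas phase.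

B: Now the two levels with the other basis set. How does the barrier come out there?

A: For the climb the calculation gives a barrier in electronic energy above the minimum at the reactant end of the path at M06-2X/def2-TZVP//B3LYP-D3(BJ)/def2-SVP in the gas phase that comes to 26.3 kcal/mol. Against the geometry's own level, in electronic energy in the gas phase, the change from B3LYP-D3(BJ)/def2-SVP to M06-2X/def2-TZVP//B3LYP-D3(BJ)/def2-SVP raises the barrier, counted from the minimum at the reactant end of the path, by 3.5 kcal/mol.

B: And the reaction energy at that level?

A: The calculation gives a reaction energy of -9.5 kcal/mol in electronic energy between the minima at the two ends of the path at M06-2X/def2-TZVP//B3LYP-D3(BJ)/def2-SVP in the gas phase.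

B: One level remains. What does it give for the barrier?

A: The calculation gives a barrier in electronic energy above the minimum at the reactant end of the path at ωB97M-V/def2-TZVP//B3LYP-D3(BJ)/def2-SVP in the gas phase that comes to 24.0 kcal/mol. As for the shift, in electronic energy in the gas phase, the change from B3LYP-D3(BJ)/def2-SVP to ωB97M-V/def2-TZVP//B3LYP-D3(BJ)/def2-SVP raises the barrier, counted from the minimum at the reactant end of the path, by 1.1 kcal/mol.

B: And the two ends of the path?

A: There the calculation gives a reaction energy of -10.1 kcal/mol in electronic energy between the minima at the two ends of the path at ωB97M-V/def2-TZVP//B3LYP-D3(BJ)/def2-SVP in the gas phase.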